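Exam question: trace the reaction `[CH:3]#[N+:9][O-:1].CN(C)C(=O)[C:2]#[N:4]>>CN(C)C(=O)[c:2]1[o:1][n:9][cH:3][n:4]1` from the reactant end to the product end, locating the transition state and giving the sequence of the bond changes.

The step drawn here, read from left to right, is a 1,3-dipolar cycloaddition of a nitrile oxide to a nitrile.

The answer starts from the two separate molecules at the reactant end. One of them is `[CH:3]#[N+:9][O-:1]`, a chain of three heavy atoms, C3, N9 and O1. C3 carries the only hydrogen of this molecule and is joined to N9 by a triple bond. N9 holds a formal positive charge and O1 a formal negative charge, and O1 is bonded to N9 alone. The other molecule is `CN(C)C(=O)[C:2]#[N:4]`. Its cyano group is the triple bond between C2 and N4, with N4 at the open end of the group. C2 is attached to the carbonyl carbon of the dimethylamide group.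

The structure on the right of the arrow is `CN(C)C(=O)[c:2]1[o:1][n:9][cH:3][n:4]1`. It holds a ring of five atoms, running O1, N9, C3, N4, C2 and back to O1. The dimethylamide group stands on C2 outside the ring, the hydrogen stays on C3, and the formal charges of N9 and O1 are gone as drawn. Two bonds form, C3-N4 and O1-C2. C3 and N4 come from different molecules, and so do O1 and C2.

For the energies, what follows is electronic energy at B3LYP-D3(BJ)/def2-SVP in the gas phase wherever nothing else is named, with each barrier counted from the complex of the two partners. For the bonds, by bond order is meant the Wiberg bond order in the IAO basis, by charge the IAO charge.

The atoms to look at are C3 with N4, and O1 with C2. At 25% of the stretch of the path in which the bonds change the electronic energy at B3LYP-D3(BJ)/def2-SVP in the gas phase is 17.1 kcal/mol above the complex of the two partners, with C3-N4 at 2.01 Å (bond order 0.31), O1-C2 at 2.37 Å (0.16).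

Where does the transition state lie? The transition state lies at 28% of the stretch of the path in which the bonds change. The climb to it comes out as a 17.3 kcal/mol barrier in electronic energy above the complex of the two partners at B3LYP-D3(BJ)/def2-SVP in the gas phase. Beside it stands a 20.0 kcal/mol barrier in electronic energy above the complex of the two partners at ωB97M-V/def2-TZVP//B3LYP-D3(BJ)/def2-SVP in the gas phase.

How far have the bond changes come at the transition state? Judged by how far the bond changes have come at the transition state, 23% on average (under 40% early, over 60% late), the transition state is early; the per cent of the stretch says where it lies on the way, which is another measure. Along the path the bonds change in one stage.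

Do the two new bonds change together or one after the other? Along the path C3-N4 changes before O1-C2. C3-N4 is half changed at 41% of the stretch of the path in which the bonds change. O1-C2 is half changed at 68% of that stretch.

The same two pairs of atoms, C3 with N4 and O1 with C2, are the ones to look at once more. At 74% of the stretch of the path in which the bonds change the electronic energy at B3LYP-D3(BJ)/def2-SVP in the gas phase is 13.3 kcal/mol below the complex of the two partners, with C3-N4 at 1.41 Å (bond order 1.10), O1-C2 at 1.85 Å (0.66).

At 74% of that stretch the path is not yet at its end: the energy there lies 32.2 kcal/mol above the minimum at the product end of the path. The step has a reaction energy of -45.5 kcal/mol in electronic energy between the minima at the two ends of the path at B3LYP-D3(BJ)/def2-SVP in the gas phase.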